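The structures as drawn: `[CH:8]#[N+:6][CH2-:4].C/[CH:9]=[CH:5]\CC#N>>C[C@@H:9]1[CH2:4][N:6]=[CH:8][C@@H:5]1CC#N`. On the alkene, C9 carries a methyl group, and C5 carries a methylene that bears the cyano group. The cyano group therefore stands one carbon away from a reacting atom. The other partner is a chain of three heavy atoms: C8 carries one hydrogen and is triply bonded to N6, which holds the formal positive charge, and C4 is a methylene end with the formal negative charge. Two bonds form, C8-C5 and C4-C9, and they close a five-membered ring. In the drawn product, C5-C9 drops to a single bond, C8-N6 drops to a double bond, and the methyl group and the cyanomethyl side chain stand on neighbouring ring carbons.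

The step drawn here, read from left to right, is a 1,3-dipolar cycloaddition of a nitrile ylide to an alkene.

The saddle point and the minima on both sides were optimised at B3LYP-D3(BJ)/def2-SVP, and every other level here is a single point on those geometries. How high is the barrier, and what difference does the choice of level make to that number? What does the reaction energy come to at each level?

The setting, unless another is named: electronic energy, B3LYP-D3(BJ)/def2-SVP, the gas phase, with a barrier measured from the separated molecules.

The first change to look at keeps the functional and swaps the basis set. With B3LYP-D3(BJ)/def2-SVP as the reference, B3LYP-D3(BJ)/def2-TZVP//B3LYP-D3(BJ)/def2-SVP gives a barrier, counted from the separated molecules, that is 2.1 kcal/mol higher, in electronic energy in the gas phase. The next two levels change the functional as well. With B3LYP-D3(BJ)/def2-SVP as the reference, M06-2X/6-31G(d)//B3LYP-D3(BJ)/def2-SVP moves the barrier, counted from the separated molecules, by no more than 0.2 kcal/mol, in electronic energy in the gas phase: the two values count as about the same. With B3LYP-D3(BJ)/def2-SVP as the reference, PBE0-D3(BJ)/def2-TZVP//B3LYP-D3(BJ)/def2-SVP moves the barrier, counted from the separated molecules, by no more than 0.6 kcal/mol, in electronic energy in the gas phase: the two values count as about the same. The final two levels use the same basis set as the first comparison, each with a functional of its own. With B3LYP-D3(BJ)/def2-SVP as the reference, ωB97M-V/def2-TZVP//B3LYP-D3(BJ)/def2-SVP gives a barrier, counted from the separated molecules, that is 3.0 kcal/mol higher, in electronic energy in the gas phase. With B3LYP-D3(BJ)/def2-SVP as the reference, ωB97X-D/def2-TZVP//B3LYP-D3(BJ)/def2-SVP gives a barrier, counted from the separated molecules, that is 4.7 kcal/mol higher, in electronic energy in the gas phase.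

What, then, is the barrier itself, level by level? On the geometries optimised at B3LYP-D3(BJ)/def2-SVP, the saddle point's and those of the minima on both sides, the barrier in electronic energy above the separated molecules in the gas phase comes to 4.1 kcal/mol at B3LYP-D3(BJ)/def2-SVP, 6.2 kcal/mol at B3LYP-D3(BJ)/def2-TZVP, 3.9 kcal/mol at M06-2X/6-31G(d), 4.7 kcal/mol at PBE0-D3(BJ)/def2-TZVP, 7.1 kcal/mol at ωB97M-V/def2-TZVP and 8.8 kcal/mol at ωB97X-D/def2-TZVP.

Now the other end of the path: the ring product against the two starting molecules. The reference level has a reaction energy that comes to -69.7 kcal/mol in electronic energy between the separate, relaxed molecules of the two sides at B3LYP-D3(BJ)/def2-SVP in the gas phase. Next comes a reaction energy that comes to -65.0 kcal/mol in electronic energy between the separate, relaxed molecules of the two sides at B3LYP-D3(BJ)/def2-TZVP//B3LYP-D3(BJ)/def2-SVP in the gas phase. Then comes a reaction energy that comes to -80.3 kcal/mol in electronic energy between the separate, relaxed molecules of the two sides at M06-2X/6-31G(d)//B3LYP-D3(BJ)/def2-SVP in the gas phase, and beside it stands a reaction energy that comes to -76.5 kcal/mol in electronic energy between the separate, relaxed molecules of the two sides at PBE0-D3(BJ)/def2-TZVP//B3LYP-D3(BJ)/def2-SVP in the gas phase. The closing pair is a reaction energy that comes to -76.1 kcal/mol in electronic energy between the separate, relaxed molecules of the two sides at ωB97M-V/def2-TZVP//B3LYP-D3(BJ)/def2-SVP in the gas phase and a reaction energy that comes to -74.5 kcal/mol in electronic energy between the separate, relaxed molecules of the two sides at ωB97X-D/def2-TZVP//B3LYP-D3(BJ)/def2-SVP in the gas phase.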